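`CC[C:9]#[N+:3][O-:7].[CH2:1]=[S:6]`

Let us begin with the ring of five atoms in which the bonds change, C9, N3, O7, C1 and S6, and put the step on the board: `CC[C:9]#[N+:3][O-:7].[CH2:1]=[S:6]>>CC[C:9]1=[N:3][O:7][CH2:1][S:6]1`. The step drawn here, read from left to right, is a 1,3-dipolar cycloaddition of a nitrile oxide to a thiocarbonyl group. Partner A is `CC[C:9]#[N+:3][O-:7]`, which bears N3, O7 and C9, and partner B is `[CH2:1]=[S:6]`, which bears C1 and S6.

On the left, C9 carries an ethyl group and is drawn triply bonded to N3. N3 bears the positive formal charge and O7 the negative one. C1 carries two hydrogens and is drawn doubly bonded to S6. On the right the formal charges are gone, and the product is a five-membered ring. Two bonds form, C9-S6 and O7-C1. S6-C1 drops to a single bond, and C9-N3 is drawn double in the product.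

That leaves us several questions for the board. How long are the two new contacts at the saddle point? Has one of them come further than the other? Where between the two ends of the path does the saddle point lie? Which partner hands electrons to the other, and what does it cost to bend each partner into shape? How high is the climb, and where does the step end?

We take the geometry to begin with. The optimised saddle point, with a single imaginary frequency of 264i cm-1, shows lengths of 2.50 Å for C9-S6 and 2.27 Å for O7-C1 at the transition state. In the closed ring we find a C9-S6 distance of 1.78 Å at the product end of the path and an O7-C1 distance of 1.42 Å.

Distances alone leave the question of progress open, so we turn to bond orders. The bond orders are of Wiberg's kind, in the IAO basis and the charges are IAO charges, at B3LYP-D3(BJ)/def2-SVP. The two new bonds stand at a C9-S6 bond order of 0.25 at the transition state and an O7-C1 bond order of 0.25. C9-S6 and O7-C1 are about equally far along at the transition state. The two forming bonds have made 22% of their change in bond order on average at the transition state, and the transition state is early. The bonds of the old framework show a C9-N3 bond order of 2.19 at the transition state, an S6-C1 bond order of 1.70 and an N3-O7 bond order of 1.40. Over the whole path, along the path the bonds change in one stage.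

Now the flow of electrons. Partner A has given up 0.09 e of charge at the transition state, and partner B has taken up 0.09 e of charge at the transition state.

Next we come to the energies. Unless the sentence names something else, read every energy as electronic energy at ωB97X-D/def2-TZVP on geometries from B3LYP-D3(BJ)/def2-SVP in the gas phase and every barrier as measured from the complex of the two partners. For the cost of bending the partners, the electronic distortion energy of partner A at B3LYP-D3(BJ)/def2-SVP in the gas phase, 11.0 kcal/mol, is larger than that of partner B, 1.5 kcal/mol. Once bent, the two partners meet with an electronic interaction energy of -15.2 kcal/mol between the two distorted partners at the transition state at B3LYP-D3(BJ)/def2-SVP in the gas phase.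

How high is the climb itself? The calculation gives a barrier that comes to 6.3 kcal/mol in electronic energy above the complex of the two partners at ωB97X-D/def2-TZVP//B3LYP-D3(BJ)/def2-SVP in the gas phase.

And where does the step end? The path closes with a reaction energy that comes to -42.4 kcal/mol in electronic energy between the minima at the two ends of the path at ωB97X-D/def2-TZVP//B3LYP-D3(BJ)/def2-SVP in the gas phase.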